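Start with the drawing, and look at which groups sit on and next to the reacting atoms: `Fc1c(F)c(F)c(-c2ccc([C:9]3=[CH:2][C:6](=[O:8])[C:4](=[O:7])[O:1]3)cc2)c(F)c1F>>Fc1c(F)c(F)c(-c2ccc([C:9]([CH:2]=[C:6]=[O:8])=[O:1])cc2)c(F)c1F.[C-:4]#[O+:7]`. The step drawn here, read from left to right, is a loss of carbon monoxide from a furan-2,3-dione to an alpha-oxoketene.

What does the left side hold? The reactant `[O:8]=[C:6]1[CH:2]=[C:9](c2ccc(-c3c(F)c(F)c(F)c(F)c3F)cc2)[O:1][C:4]1=[O:7]` is a single molecule with a five-membered ring of O1, C4, C6, C2 and C9. C4 carries a carbonyl oxygen, O7, and its other two bonds run to O1 and C6. C6 is a second carbonyl carbon, with O8 as its oxygen, and its neighbour C2 bears one hydrogen and a double bond to C9. What sits on C9? Besides O1 and C2, it carries a benzene ring, and the para position of that ring holds a pentafluorophenyl ring.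

And the right side? There are two molecules. In `[O:8]=[C:6]=[CH:2][C:9](=[O:1])c1ccc(-c2c(F)c(F)c(F)c(F)c2F)cc1`, C9 is a ketone carbon with O1 as its oxygen, and C2 links it to the ketene end, C6 with O8. The other molecule, `[C-:4]#[O+:7]`, is carbon monoxide, made of C4 and O7, with a formal negative charge on C4 and a formal positive charge on O7.

Which bonds are gone? O1-C4 breaks and C4-C6 breaks, the two ring bonds at C4. Which are new? No bond joins two atoms that were apart in the reactant. Between neighbours, O1-C9 rises to a double bond, C6-C2 rises to a double bond, and C2-C9 drops to a single bond. C4-O7, double on the left, is triple on the right.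

All energies are electronic energies in the gas phase; reaction energies are differences between the separate, relaxed molecules of the two sides; the geometries come from B3LYP-D3(BJ)/def2-SVP and stay the same at both levels. The reaction energy of this step is 22.1 kcal/mol at B3LYP-D3(BJ)/def2-SVP, 15.6 kcal/mol at B3LYP-D3(BJ)/def2-TZVP; the shift is -6.5 kcal/mol. Over 350 counted steps of this class, the shift has its median at -6.6 kcal/mol; -7.7 kcal/mol to -6.1 kcal/mol holds eight of ten; among those counted, this step lies inside that span. Given a further step of the class, the class's rule gives that step's reaction energy at B3LYP-D3(BJ)/def2-TZVP as the one at B3LYP-D3(BJ)/def2-SVP less 6.6 kcal/mol, allowing 1.1 kcal/mol, as far as that span reaches from the median; it is the shift's spread that the margin measures: how near either level comes to the true value is another matter. Worked on this step, 22.1 kcal/mol less 6.6 kcal/mol makes 15.5 kcal/mol; the value computed at B3LYP-D3(BJ)/def2-TZVP is 15.6 kcal/mol, 0.1 kcal/mol away, inside the margin.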